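`COC(=O)[c:7]1[n:8][n:9][n:1](C(C)C)[n:5]1`

C7-N8 and N1-N9 are the bonds that have to be broken in `COC(=O)[c:7]1[n:8][n:9][n:1](C(C)C)[n:5]1>>COC(=O)[C:7]#[N+:5][N-:1]C(C)C.[N:8]#[N:9]`. As drawn, from left to right, this step is a loss of dinitrogen from a 2,5-disubstituted tetrazole to a nitrile imine. The reactant `COC(=O)[c:7]1[n:8][n:9][n:1](C(C)C)[n:5]1` is built on a ring of five atoms, one carbon and four nitrogens. Going round it from the carbon, the sequence is C7, N8, N9, N1, N5, and N5 is bonded back to C7. C7 carries a methyl ester group through its carbonyl carbon, and this ester carbon in turn bears the doubly bonded oxygen and the methoxy oxygen. N1 carries an isopropyl group through its central carbon, which also bears two methyl groups and one hydrogen. N5, N8 and N9 carry no substituent and no hydrogen: each is bonded to its two ring neighbours alone. The two substituted ring atoms, C7 and N1, are separated on one side of the ring by N5 alone and on the other by the pair N8 and N9. That pair is the part expelled. C7-N8 breaks and N1-N9 breaks. No bond of the products joins atoms that were apart in the reactant. N8 and N9 end up as `[N:8]#[N:9]`, in which N9-N8 rises to a triple bond. The ring is gone in `COC(=O)[C:7]#[N+:5][N-:1]C(C)C`, an open chain of C7, N5 and N1 with the ester group at one end and the isopropyl group at the other. New in it are the triple bond C7-N5, the formal positive charge on N5 and the formal negative charge on N1. Both barriers count from the reactant at its lowest located minimum, at B3LYP-D3(BJ)/def2-SVP, with geometries and harmonic frequencies of that level, as an ideal gas at 298.15 K and 1 atm; in this class one molecule passes through the saddle point. The Gibbs free energy of activation is the electronic barrier plus the changes in zero-point energy and thermal enthalpy, plus the entropy term, which is minus the temperature times the change in entropy. In electronic energy 41.5 kcal/mol, in free energy 36.1 kcal/mol: this reaction's correction comes to -5.4 kcal/mol. One molecule keeps its translation and nearly all its rotation: the entropy term alone comes to -2.4 kcal/mol. Over 197 counted reactions of the class: a median of -4.7 kcal/mol, -5.0 kcal/mol to -4.1 kcal/mol for four in five; here it lies under that range. For a further reaction of the class: its electronic barrier less 4.7 kcal/mol, margin 0.6 kcal/mol: enough in at least four of five counted reactions. What the median correction gives here, 36.8 kcal/mol, misses the computed 36.1 kcal/mol by 0.7 kcal/mol: outside the margin.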